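Let us start with what stands on the board. The ylide `C/[N+:6]([CH2-:9])=[CH:5]\C#N` is the same in both reactions: a cyano group sits on C5, C9 is a bare methylene end, and N6 between them carries a methyl group. The alkyne changes. In `C[C:7]#[C:3]C(F)(F)F` a trifluoromethyl group sits on C3, in `C[C:7]#[C:3]Br` a bromine atom takes that place, and C7 keeps its methyl group in both. The varied group therefore stands directly on an atom that gets a new bond. C9-C3 forms, C5-C7 forms, and a five-membered ring closes, as in `CC1=C(C(F)(F)F)CN(C)[C@@H]1C#N`.

What would one say from the drawings alone? The forecaster reasoned that the filled orbital of the ylide and the empty orbital of the alkyne would control the reaction. It reasoned that the trifluoromethyl group would pull that empty orbital down and would steady negative charge gathering on the alkyne part. Bromine was thought to pull only weakly, and its lone pairs were expected to give back some of that pull. The forecaster judged that the size of the trifluoromethyl group would count for little beside the open methylene end. The forecaster expected the trifluoromethyl alkyne to have the lower barrier, by a clear margin.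

Before any energy goes on the board, our convention: unless something else is named, an energy here is an electronic energy at ωB97M-V/def2-TZVP on geometries from B3LYP-D3(BJ)/def2-SVP in the gas phase, and a barrier is counted from the complex of the two partners. On the order of the two members, the blind forecast that the trifluoromethyl member would have the lower barrier holds: the barrier in electronic energy above the complex of the two partners at ωB97M-V/def2-TZVP//B3LYP-D3(BJ)/def2-SVP in the gas phase for the trifluoromethyl member, 5.7 kcal/mol, is lower than that for the bromo member, 8.5 kcal/mol. The blind forecast of 3.0 kcal/mol for the gap by which the trifluoromethyl member would lie below the other, both barriers taken in electronic energy above the complex of the two partners at ωB97M-V/def2-TZVP//B3LYP-D3(BJ)/def2-SVP in the gas phase, came out 0.2 kcal/mol too large, which counts as a hit. Written from one member to the other, the barrier in electronic energy above the complex of the two partners at ωB97M-V/def2-TZVP//B3LYP-D3(BJ)/def2-SVP in the gas phase of the trifluoromethyl member lies 2.8 kcal/mol below that of the bromo member.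

Now we look at the two transition states, and we note that charges are IAO charges and bond orders are Wiberg bond orders in the IAO basis, at B3LYP-D3(BJ)/def2-SVP. As to where they lie on the path, the transition state is early in both members. We ask about the two forming bonds next, and in the calculation C9-C3 and C5-C7 are about equally far along at the transition state of the trifluoromethyl member. On how evenly the bonds change, the synchronicity at the transition state of the trifluoromethyl member, 0.93, is larger than that at the transition state of the bromo member, 0.85. A good deal carries over between the members: the two members are about the same in the mean share of their change in bond order that the two forming bonds have made, the charge on C5 and the charge on C9, all at the transition state. The differences sit on the alkyne carbons. At the carbon that bears the varied group, the charge on C3 at the transition state of the bromo member, -0.24 e, is more negative than that at the transition state of the trifluoromethyl member, -0.18 e. At its neighbour, the computed structures say that the charge on C7 at the transition state of the bromo member, -0.05 e, is more negative than that at the transition state of the trifluoromethyl member, 0.01 e. For the end of the step we find that the reaction energy in electronic energy between the minima at the two ends of the path at ωB97M-V/def2-TZVP//B3LYP-D3(BJ)/def2-SVP in the gas phase for the bromo member, -77.4 kcal/mol, is lower than that for the trifluoromethyl member, -69.7 kcal/mol. Which charge goes along with the barrier in this pair?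

In this pair the lower barrier in electronic energy above the complex of the two partners at ωB97M-V/def2-TZVP//B3LYP-D3(BJ)/def2-SVP in the gas phase goes with the more positive charge on C7 at the transition state.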